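Bonds to make and break in this step, read straight off the drawing: `CC(=O)O/[C:3](=[CH:7]\CCC[CH:6]=[CH2:5])[CH:8]=[CH2:9]>>CC(=O)O[C:3]1=[CH:8][CH2:9][CH2:5][C@H:6]2CCC[C@H:7]21`.

The step drawn here, read from left to right, is an intramolecular Diels-Alder reaction.

Two new bonds to account for: C7-C6 forms, and C9-C5 forms. Nothing breaks outright. The remaining changes are all in bond order: C3-C8 rises to a double bond, C7-C3 drops to a single bond, C8-C9 drops to a single bond, and C6-C5 drops to a single bond. Worth keeping that list in mind, since six bonds change and four of them stay between atoms that were already joined.

Now the reactant. It is one open-chain molecule, and both reacting units sit in it. The diene runs C7, C3, C8, C9: a double bond C7-C3 and a double bond C8-C9, joined through the single bond C3-C8. The alkene is C6-C5. A tether of three methylene carbons links C7 to C6, and that tether is what makes the step intramolecular.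

Next, atom by atom, what each reacting carbon carries. C3, an inner carbon of the diene, bears the acetoxy group, attached through its oxygen. C8, the other inner carbon, bears one hydrogen. C9 is an unsubstituted methylene end. C7 bears one hydrogen and the tether. C6 bears one hydrogen and the other end of the tether. C5 is again an unsubstituted methylene end. The acetoxy group on C3 is the one substituent on the reacting atoms apart from the tether, and the alkene carries nothing but the tether. Inside the acetoxy group, no bond changes.

The product is bicyclic: a six-membered ring fused to a five-membered ring. The new carbocycle runs C3, C8, C9, C5, C6, C7 and back to C3. The other ring is made of C6, the three tether carbons and C7. The acetoxy group still sits on C3, which now carries the ring double bond to C8. C9 and C5 are neighbouring methylene carbons. C6 and C7 are the fusion carbons, each with one hydrogen, and both are drawn as defined stereocentres.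

Counted from the minimum at the reactant end of the path, the energies are electronic, at B3LYP-D3(BJ)/def2-SVP in the gas phase; how far a bond has come is measured by the share made of its change in Wiberg bond order from end to end of the path.

19.5 kcal/mol is the barrier, -37.1 kcal/mol the reaction energy.

The saddle point in numbers: C7-C6 2.35 Å (bond order 0.31) and C9-C5 2.16 Å (bond order 0.41).

On the mean the two forming bonds have come 36% of their way at the saddle point; the 166 steps of its class computed alike show a median of 35%, eight of ten between 33% and 38%: this step lies inside that span.

Halved at the median of their reaction energies, -36.3 kcal/mol, these steps show a median of 34% at the saddle points of the more downhill half and of 37% in the other half: in this class the bonds have come less far at the saddle points of the more downhill steps; this step is of the more downhill half.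

Beside two other classes computed alike, from the most downhill on, each with its median reaction energy and the median of how far the bonds have come at its saddle points: this step's own class, 166 steps: -36.3 kcal/mol, 35%; 68 steps of the kind a [2+2] cycloaddition of two ketenes to a cyclobutane-1,3-dione: -27.8 kcal/mol, 39%; 32 steps of the kind a [2+2] cycloreversion of a cyclobutanone to a ketene and an alkene: +22.7 kcal/mol, 52%.

Within 3 points of the median of this step's class: there lie eight of ten or more of its steps, and so much a next step of the class has to allow for; less far the more downhill that next step is.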